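`COCc1cccc([C:8]#[N+:9][S-:1])c1.Cl[C:7]#[CH:3]>>COCc1cccc(-[c:8]2[n:9][s:1][c:7](Cl)[cH:3]2)c1`

`COC(=O)Oc1cccc([C:8]#[N+:9][S-:1])c1.Cl[C:7]#[CH:3]>>COC(=O)Oc1cccc(-[c:8]2[n:9][s:1][c:7](Cl)[cH:3]2)c1`

Each of the two reactions drawn here, read from left to right, is a 1,3-dipolar cycloaddition of a nitrile sulfide to an alkyne.

Swap one substituent on the benzene ring and the methoxymethyl member becomes the methoxycarbonyloxy member. In the methoxymethyl member, that substituent is a methylene carbon on the ring, carrying a methoxy group. In the methoxycarbonyloxy member, an oxygen on the ring is joined to a carbonyl carbon, and that carbon carries a methoxy group. Each of the two aryl starting materials is a nitrile sulfide: the ring holds C8, C8 is triple-bonded to N9, and N9 is joined to S1, with a formal plus charge on N9 and a formal minus charge on S1. The partner in both reactions is chloroethyne, with chlorine on C7, hydrogen on C3 and a triple bond between those two carbons. Two bonds form, C8-C3 and S1-C7, and no bond breaks outright. C8-N9 and C3-C7, both drawn triple at the start, stay in place as bonds of the new ring. The changed group sits further off, on the ring carbon meta to the one holding C8, so it is neither on an atom that gains a bond nor next to one. Each product is an isothiazole, with five ring atoms. Around that ring run C8, N9, S1, C7 and C3, with chlorine on C7, hydrogen on C3 and the substituted benzene ring on C8.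

Both members' barriers are counted from the separated molecules; both kinds of energy are computed on one set of geometries, optimised at B3LYP-D3(BJ)/def2-SVP, with the harmonic frequencies from there; all barriers here come from one level, B3LYP-D3(BJ)/def2-SVP, in the gas phase; which barrier is the lower is said only for gaps over 1.0 kcal/mol; 298.15 K and 1 atm, ideal gas, are the conditions of the free energies; at the saddle point the two molecules move as one: of two molecules' translation and rotation only one molecule's is left, and the free energy counts that loss where the electronic energy does not.

In electronic energy, the methoxymethyl member has a barrier of 8.5 kcal/mol and the methoxycarbonyloxy member one of 7.4 kcal/mol; the gap is 1.1 kcal/mol, and the lower barrier is the methoxycarbonyloxy member's.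

In free energy the calculation gives 19.4 kcal/mol for the methoxymethyl member and 18.9 kcal/mol for the methoxycarbonyloxy member; at 0.5 kcal/mol apart the two are too close to call.

From electronic energy to free energy the methoxymethyl member's barrier moves by +10.9 kcal/mol and the methoxycarbonyloxy member's by +11.5 kcal/mol; taken as the methoxycarbonyloxy member's barrier less the methoxymethyl member's, the gap is -1.1 kcal/mol in electronic energy and -0.5 kcal/mol in free energy, a move of 0.6 kcal/mol.

Over 343 counted pairs, made of 273 reactions of this class, the same change of the kind of energy moves a barrier by 11.8 kcal/mol in the median and a pair's gap by 0.4 kcal/mol, sizes without sign; eight of ten gaps move by 1.0 kcal/mol or less; the order that is called in electronic energy, in 116 pairs, stands in free energy in 84, is turned round in none and is too close to call in 32; this pair is among those counted.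

Turning to a further pair of the class, the gap in electronic energy stands for the gap in free energy, give or take 1.0 kcal/mol in eight cases of ten; the barriers themselves move at least twice as far: 11.8 kcal/mol in the median against 0.4 kcal/mol; the 1.0 kcal/mol comes from the spread of the gaps' moves and says nothing of the error of the harmonic treatment.

This pair's own move of the gap, 0.6 kcal/mol, lies within the 1.0 kcal/mol that covers eight cases of ten; the methoxycarbonyloxy member has the lower barrier in electronic energy; in free energy the two are too close to call.

How often such an estimate holds was counted on some computed cases of the class; for further cases it may hold less often.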